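`C/[C:6](O)=[C:4](/O)[C:1](=[O:9])[NH2:8]`

Student: How high is the barrier for moving the amino group from C1 to C6 in this enediol amide, and what does the transition state look like?

Tutor: Let us begin with what a forecaster thought on seeing only the drawn structures. The forecaster reasoned that the step is a shift of the amino group across a frame of three carbon atoms. It reasoned that the starting amide gives up its conjugation for a ketene and a saturated carbon bearing both nitrogen and oxygen. The step was therefore expected to cost a good deal of energy. The forecaster concluded that the transition state should be late for that reason.

On the barrier, the forecaster argued that a shift of this kind is unfavourable by orbital symmetry when it happens in one thermal event. It pictured nitrogen bridging the two carbon atoms in a tight ring of four atoms, and it thought that both bonds to nitrogen would be long and weak there. The forecaster held that the lone pair on nitrogen and the hydroxyl groups could ease this somewhat by allowing charge separation. The cost of bridging and the energy penalty of the product were still expected to put the barrier very high. For the geometry, the forecaster expected the new bond to nitrogen to be already the shorter of the two at the saddle point.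

Now the structures themselves. The reactant is `C/C(O)=C(/O)C(N)=O` and the product is `C[C@@](N)(O)C(O)=C=O`; with labels, the step reads `C/[C:6](O)=[C:4](/O)[C:1](=[O:9])[NH2:8]>>C[C@@:6](O)([C:4](O)=[C:1]=[O:9])[NH2:8]`. C6-N8 forms and C1-N8 breaks. The double bond drawn between C4 and C6 becomes a single bond, and the single bond drawn between C4 and C1 becomes a double bond, which leaves C4, C1 and O9 as the ketene unit. The reacting atoms N8, C1, C4 and C6 close a ring of four atoms at the transition state.

What does the geometry look like there? The calculation gives 1.94 Å for C6-N8 and 1.54 Å for C1-N8 at the transition state. For reference, it gives C1-N8 measuring 1.37 Å at the reactant end of the path, and it gives C6-N8 measuring 1.44 Å at the product end of the path. The saddle point has a single imaginary frequency of 410i cm-1, and within that mode C6-N8 makes up 91% of the stretching of the two forming and breaking bonds in the imaginary mode. As for the course of the reaction, the path runs in one stage.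

How far have the bonds changed? A word on definitions: the bond orders are of Wiberg's kind, in the IAO basis and the charges are IAO charges. The calculation finds C6-N8 with a bond order of 0.48 at the transition state and C1-N8 with a bond order of 0.82. Along the carbon frame it finds C4-C6 with a bond order of 1.10 and C4-C1 with a bond order of 1.35. According to the calculation, on average the two forming and breaking bonds stand at 39% of their change in bond order. The charges tell where the electrons sit: the calculation has C6 with a charge of 0.17 e at the reactant end of the path and C6 with a charge of 0.34 e at the transition state. For nitrogen it has N8 with a charge of -0.49 e at the reactant end of the path and N8 with a charge of -0.43 e at the transition state.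

Now the energies, and a convention for them: unless something else is named, an energy here is an electronic energy at B3LYP-D3(BJ)/def2-SVP in the gas phase, and a barrier is counted from the minimum at the reactant end of the path. The calculation gives a barrier of 55.1 kcal/mol in electronic energy above the minimum at the reactant end of the path at B3LYP-D3(BJ)/def2-SVP in the gas phase. For the step as a whole it gives a reaction energy of 30.2 kcal/mol in electronic energy between the minima at the two ends of the path at B3LYP-D3(BJ)/def2-SVP in the gas phase. With other functionals, the same saddle point gives a barrier in electronic energy above the minimum at the reactant end of the path in the gas phase of 56.4 kcal/mol at M06-2X/def2-TZVP, 54.7 kcal/mol at ωB97M-V/def2-TZVP and 55.1 kcal/mol at B3LYP-D3(BJ)/def2-SVP.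

That leaves the verdicts, one by one. On the height of the climb, the blind forecast of 50.0 kcal/mol for the barrier in electronic energy above the minimum at the reactant end of the path at B3LYP-D3(BJ)/def2-SVP in the gas phase came out 5.1 kcal/mol too low. On the place of the saddle point along the path, the blind forecast that the transition state would be late does not hold: the saddle point is early. On the bond that forms, the blind forecast of 1.95 Å for C6-N8 at the transition state came out 0.01 Å too long, which counts as a hit. On the bond that breaks, the forecast of 2.05 Å for C1-N8 came out 0.51 Å too long.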